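Someone handed only the structures `C[C:3]([CH:9]=[CH2:2])=[CH2:4].C[C:1](C=O)=[CH2:8]>>C[C:3]1=[CH:9][CH2:2][C@@:1](C)(C=O)[CH2:8][CH2:4]1` starts with C1, the alkene carbon that carries both a methyl group and a formyl group. The step drawn here, read from left to right, is a Diels-Alder reaction. Partner A is `[CH2:2]=[CH:9][C:3](=[CH2:4])C`, which bears C2, C3, C4 and C9, and partner B is `[CH2:8]=[C:1](C)C=O`, which bears C1 and C8. As drawn, C2-C1 and C4-C8 are the two new bonds, and a six-membered ring closes. C9-C3 rises to a double bond in that ring, while C2-C9, C3-C4 and C1-C8 each drop to a single bond. C2 and C4 are the methylene ends of partner A, and C3 bears its methyl group. C8 is the methylene end of partner B.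

The forecaster reasoned that the conjugated aldehyde group should lower the empty orbital of partner B. The forecaster thought that the methyl group on C3 should raise the filled orbital of partner A. The forecaster judged partner B to be moderately activated, and it inferred a figure for the barrier from that pairing. The forecaster argued that C1 would be the costly site for bond formation, since a quaternary centre would arise there. The forecaster concluded that C2-C1 should lag and be the longer forming bond. C4-C8 would join the two unsubstituted ends, and it was thought to form more readily and to be the shorter. The forecaster pictured both forming bonds as still long at the transition state, with a ring that would have barely begun to form. The forecaster concluded that the transition state should be early.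

The calculation now takes these points one at a time. The path examined here is the exo one, with the formyl group s-cis to the C1-C8 double bond and the reacting atoms in a ring of six atoms. The path runs in one stage. The geometry of the saddle point comes next, beginning with the bond to the substituted carbon. The optimised structure has C2-C1 measuring 2.67 Å at the transition state. The forecast of 2.42 Å for C2-C1 proved 0.25 Å too short. At the methylene ends the structure has C4-C8 measuring 2.05 Å. The forecast of 2.22 Å for C4-C8 proved 0.17 Å too long. For scale, the product structure has C2-C1 measuring 1.56 Å at the product end of the path and C4-C8 measuring 1.54 Å.

The next measure comes from the electrons. By bond order is meant the Wiberg bond order in the IAO basis, by charge the IAO charge, at B3LYP-D3(BJ)/def2-SVP. The saddle point carries a C2-C1 bond order of 0.19 at the transition state and a C4-C8 bond order of 0.47. C2-C1 has covered 20% of the way to its product bond order, and C4-C8 has covered 46% of the way to its product bond order. The two forming bonds have made 33% of their change in bond order on average. Turning to where the transition state sits on the path, the blind forecast that the transition state would be early holds: this is an early transition state.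

Energies are the remaining matter. The setting, unless another is named: electronic energy, ωB97M-V/def2-TZVP//B3LYP-D3(BJ)/def2-SVP, the gas phase, with a barrier measured from the separated molecules. The energy of the saddle point can be split between the two partners and their contact. The 17.5 kcal/mol of electronic energy to distort partner A, the 12.8 kcal/mol of electronic energy to distort partner B and the electronic interaction energy of -17.4 kcal/mol between them add up to the barrier of 12.9 kcal/mol in electronic energy above the separated molecules at B3LYP-D3(BJ)/def2-SVP in the gas phase. The electronic distortion energy of partner A at B3LYP-D3(BJ)/def2-SVP in the gas phase, 17.5 kcal/mol, is larger than that of partner B, 12.8 kcal/mol. A continuum medium is the next variable. At B3LYP-D3(BJ)/def2-SVP, in electronic energy, the SMD (solvation model based on density) continuum model of toluene in place of the gas phase moves the barrier, counted from the separated molecules, by 0.2 kcal/mol: the two values count as about the same. At B3LYP-D3(BJ)/def2-SVP, in electronic energy, the SMD (solvation model based on density) continuum model of acetonitrile in place of the gas phase moves the barrier, counted from the separated molecules, by 0.5 kcal/mol: the two values count as about the same. The whole step carries a -43.3 kcal/mol reaction energy in electronic energy between the separate, relaxed molecules of the two sides at ωB97M-V/def2-TZVP//B3LYP-D3(BJ)/def2-SVP in the gas phase. The open question is the height of the climb across functionals and basis sets. Level after level on the same structures (the saddle point and the minima on both sides, from B3LYP-D3(BJ)/def2-SVP), the barrier in electronic energy above the separated molecules in the gas phase reads 12.9 kcal/mol at B3LYP-D3(BJ)/def2-SVP, 16.5 kcal/mol at B3LYP-D3(BJ)/def2-TZVP, 11.1 kcal/mol at PBE0-D3(BJ)/def2-SVP, 16.9 kcal/mol at ωB97X-D/def2-SVP and 20.6 kcal/mol at ωB97M-V/def2-TZVP. The blind forecast of 21.5 kcal/mol for the barrier in electronic energy above the separated molecules at ωB97M-V/def2-TZVP//B3LYP-D3(BJ)/def2-SVP in the gas phase proved 0.9 kcal/mol too high, which counts as a hit.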